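Let us put the step on the board: `c1cccc(c1)[C@H](C)N(C)C(c1cnc(-n2cccn2)n[c:9]1[O-:7])=O.C[CH2:1][Br:3]>>O=C(c1cnc(-n2cccn2)n[c:9]1[O:7][CH2:1]C)N([C@H](c1ccccc1)C)C.[Br-:3]`.

We begin with what sits around the reacting atoms. O7 carries the formal negative charge and is bonded to C9. C9 is a ring carbon, with a ring nitrogen on one side and, on the other, a ring carbon that bears the amide group. The amide nitrogen carries a methyl group and a stereocentre with its own methyl and phenyl groups. The ring of the substrate has six members, two of them nitrogens, and the carbon between those nitrogens bears a five-membered ring that also holds two nitrogens. On the other partner, C1 is a methylene carbon, with a methyl group on one side and Br3 on the other.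

The drawing shows a halide displacement at carbon by an aryloxide.

Between the two drawn sides, O7-C1 forms and C1-Br3 breaks. So we have questions for the board. How long are the forming and breaking bonds at the saddle point? What angle do the three atoms make there? Which partner gives up electrons? And how large is the barrier?

Take the lengths. For the bond that breaks, we have C1-Br3 at 1.98 Å at the start of the path. Then comes O7-C1 at 2.04 Å and C1-Br3 at 2.48 Å at the saddle. The product shows O7-C1 at 1.46 Å in the path's last minimum.

What about the three atoms O7, C1 and Br3? We find an angle O7-C1-Br3 of 166° in the transition state.

GFN2-xTB gave the Wiberg bond orders and the charges. How far has each bond changed at the saddle point? We read a bond order of 0.31 for O7-C1 in the transition structure and a bond order of 0.52 for C1-Br3. And what of the bond that joins O7 to the ring? Here we have a bond order of 1.42 for C9-O7.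

Now the electrons. The substrate has given up charge at the saddle point, and the bromoethane has taken up charge at the saddle point.

That leaves the height of the step.

Behind energies and structures stands a neural network potential named OrbMol v2.

Energies are gas-phase electronic energy, measured from the complex of both partners, unless said otherwise.

How high is the climb? The computation returns a barrier that comes to 17.2 kcal/mol. The barrier belongs to a single initial conformer. The potential was built to copy ωB97M-V in def2-TZVPD.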